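`[H]/N=[C:5](\[N:9]=[C:4]=C)[O:8]C`

What does this step do to the methoxy group, and what barrier does the calculation find for it?

Begin with the ring of atoms in which the bonds change: at the saddle point, O8, C5, N9 and C4 make up a ring of four atoms. The reaction as drawn is `[H]/N=[C:5](\[N:9]=[C:4]=C)[O:8]C>>C=[C:4]([N:9]=[C:5]=N)[O:8]C`. The bonds that change in this step: a carbon-oxygen bond forms, a carbon-oxygen bond breaks, a carbon-nitrogen single bond becomes a double bond and a carbon-nitrogen double bond becomes a single bond; the members of its class, steps that start from one molecule, drawn from a public data set and recomputed here, share this pattern. The sorting looks at the changing bonds and at which of them share an atom, at nothing beyond in the molecule; the members hold up to 9 non-hydrogen atoms.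

Now let us read the reactant patiently. It is one open-chain molecule with seven non-hydrogen atoms. C5 has three neighbours: an imino nitrogen that bears a hydrogen, joined by a double bond; the methoxy oxygen O8, joined by a single bond; and N9, also joined by a single bond. N9 is doubly bonded to C4, and C4 is doubly bonded in turn to a terminal methylene carbon. C4 and C5 have no bond to each other, and N9 stands between them. O8 bears a methyl group and has C5 as its other neighbour.

In this step, the new bond O8-C4 forms and C5-O8 breaks. N9-C4 drops to a single bond, and C5-N9 rises to a double bond. The product has C4 bearing the methoxy oxygen, the methylene carbon and N9, while C5 bears two double bonds, one to N9 and one to the imino nitrogen with its hydrogen.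

Measured from the minimum at the reactant end of the path, the two barriers share one level, B3LYP-D3(BJ)/def2-SVP, which also gave geometries and harmonic frequencies; the gas counts as ideal, 1 atm, 298.15 K; in this class one molecule passes through the saddle point. A free energy of activation holds more than the electronic barrier: the changes in zero-point energy and thermal enthalpy, and the entropy change times minus the temperature. In electronic energy the barrier is 41.3 kcal/mol, in free energy 40.9 kcal/mol: this step's correction comes to -0.4 kcal/mol. The class is counted over 66 steps: their median correction is -1.5 kcal/mol, and four in five of them fall between -2.9 kcal/mol and -0.5 kcal/mol; the step told here lies over that range. For a further step of the class: its electronic barrier less 1.5 kcal/mol, margin 1.4 kcal/mol: enough in at least four of five counted steps. On this step the rule predicts 39.8 kcal/mol, the calculation finds 40.9 kcal/mol, 1.1 kcal/mol away, inside the margin; the margin is the greater distance from the median to an end of the range, so a step past the end nearer the median may still fall inside it.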